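Which bonds have to be made and broken in `CC(C)C[C:7]#[N+:3][N-:4][C:9](C)=[O:6]>>CC(C)C[c:7]1[o:6][c:9](C)[n:4][n:3]1`?

The step drawn here, read from left to right, is a ring closure of an N-acyl nitrile imine to a 1,3,4-oxadiazole.

One bond forms, C7-O6, and no bond breaks outright. Three further bonds change their order: C7-N3, N4-C9 and C9-O6. The five atoms C7, N3, N4, C9 and O6 lie in an open chain in the reactant, and the new bond joins the two ends of that chain.

What sits at these atoms in the reactant? C7 carries an isobutyl group, attached through its methylene carbon, and is drawn with a triple bond to N3. N3 bears a formal positive charge. N4, its neighbour, bears a formal negative charge and has no hydrogen. N4 is bonded to C9, the carbonyl carbon of an acetyl group. C9 carries a methyl group and is drawn with a double bond to O6, the carbonyl oxygen.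

How do the drawn bonds change along the chain? C9-O6 drops to a single bond. N4-C9 rises to a double bond. C7-N3, drawn triple in the reactant, is a double bond in the product when its ring is written with alternating bonds. The bond between the two nitrogens stays in place, as do the bonds to the methyl group and to the methylene carbon.

What is new in the product? It has a five-membered ring, in which oxygen stands between two carbons and the two nitrogens are neighbours. C7 keeps its isobutyl group and C9 its methyl group, and the formal charges are gone.

On geometries from B3LYP-D3(BJ)/def2-SVP throughout: electronic energies in the gas phase, with barriers from the reactant at its lowest located minimum. From M06-2X/def2-TZVP to ωB97M-V/def2-TZVP this step's barrier goes from 8.4 kcal/mol to 5.2 kcal/mol: by -3.2 kcal/mol. Its class, 97 steps computed alike, has a median of -3.2 kcal/mol for that change, with eight of ten from -3.4 kcal/mol to -3.1 kcal/mol: this step lies inside that span. What to allow for on a next step of this class computed alike: 0.2 kcal/mol around the barrier at M06-2X/def2-TZVP with the class's median added, as in eight of ten or more of these steps. For this step too the sum came within the allowance: 5.2 kcal/mol, 0.0 kcal/mol from its barrier at ωB97M-V/def2-TZVP; without the median added the miss is 3.2 kcal/mol; this step is itself among the 97 steps counted.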